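Here is the step on the board: `O=[C:5]([CH:4]=[N+:8]=[N-:3])[CH2:2]C1CCCC1>>[N:3]#[N:8].O=[C:5]=[CH:4][CH2:2]C1CCCC1`. What sits on the reacting atoms? You find an oxygen doubly bonded to C5, and C5 stands between C4 and C2. C4 carries one hydrogen and the diazo group, N8 and N3, with a positive formal charge on N8 and a negative one on N3. C2 is a methylene carbon, and it carries a cyclopentyl ring. The ring has five carbons. As drawn, from left to right, this step is a Wolff rearrangement.

What are the two sides? On the left you have one molecule, the diazo ketone `[N-:3]=[N+:8]=[CH:4][C:5](=O)[CH2:2]C1CCCC1`. On the right you have two: dinitrogen, `[N:3]#[N:8]`, and the ketene `O=[C:5]=[CH:4][CH2:2]C1CCCC1`. Which bonds are new? There is one, C2-C4. Which are gone? Two of them, C2-C5 and C4-N8. C2 passes from C5 to C4, taking its ring along. N8 and N3 leave as a separate molecule, and you see N8-N3 drawn double on the left and triple on the right. And C5-C4? It rises to a double bond. In the ketene, C5 stands between the oxygen and C4, with a double bond on each side. Neither product carries a formal charge.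

By reaction energy is meant the difference between the separate, relaxed molecules of the two sides; all energies are electronic energies in the gas phase; one set of geometries, optimised at B3LYP-D3(BJ)/def2-SVP, serves both levels. At B3LYP-D3(BJ)/def2-SVP this step's reaction energy is -21.2 kcal/mol; at B3LYP-D3(BJ)/def2-TZVP it is -27.0 kcal/mol; that is a shift of -5.8 kcal/mol. Among the 110 steps counted for this class, the same change of level shifts the reaction energy by -5.9 kcal/mol in the median, by -6.4 kcal/mol to -5.3 kcal/mol in eight of ten; this step is among those counted and lies inside that span. For a further step in this class, the reaction energy at B3LYP-D3(BJ)/def2-TZVP is estimated as the one at B3LYP-D3(BJ)/def2-SVP less 5.9 kcal/mol, give or take 0.6 kcal/mol, that span's farthest reach from its median; that margin is on the change of level alone. Applied to this step, the rule turns -21.2 kcal/mol into -27.1 kcal/mol (less 5.9 kcal/mol); at B3LYP-D3(BJ)/def2-TZVP the calculation gives -27.0 kcal/mol; the difference, 0.1 kcal/mol, is inside the margin.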